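Notes to self, one saddle point across several levels. The left side of `CO[C:6]1=[C:1](C)[CH2:4]S[CH2:8]1>>CO[c:6]1[c:1](C)[cH:4]s[cH:8]1.[H][H]` is a five-membered ring with one sulfur in it, a methoxy group on C6 and a methyl group on C1. C1 and C6 share the ring's one drawn double bond. The reacting carbons are C4 and C8, and each holds two hydrogens on the left. C4 sits next to the methyl-bearing C1, and C8 sits next to the methoxy-bearing C6. The sulfur joins C4 to C8 on one side of the ring, and C1 and C6 join them on the other. On the right, C4 and C8 each hold one hydrogen, while the methoxy and methyl groups stay on C6 and C1. Reading the bonds off the labels: H4-C4 breaks, C8-H8 breaks and H4-H8 forms, and the dihydrogen leaves as a separate molecule. The step drawn here, read from left to right, is a loss of dihydrogen from a five-membered ring (a 1,4-elimination across the ring).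

The saddle point and the minima on both sides were optimised at B3LYP-D3(BJ)/def2-SVP, and every other level here is a single point on those structures. Open questions for this step: how high is the barrier at the geometry's own level, what is the reaction energy, and how far do those numbers differ from level to level? Unless the sentence names something else, read every energy as electronic energy at B3LYP-D3(BJ)/def2-SVP in the gas phase and every barrier as measured from the reactant at its lowest located minimum.

Start with the geometry's own level. For this loss of dihydrogen, the calculation gives a barrier of 60.3 kcal/mol at B3LYP-D3(BJ)/def2-SVP in the gas phase, in electronic energy, above the reactant at its lowest located minimum. The step as a whole carries a 15.2 kcal/mol reaction energy at B3LYP-D3(BJ)/def2-SVP in the gas phase, in electronic energy, between the separate, relaxed molecules of the two sides.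

Next, a change of basis set alone on the same structures. The saddle point now stands at a barrier of 60.7 kcal/mol at B3LYP-D3(BJ)/def2-TZVP//B3LYP-D3(BJ)/def2-SVP in the gas phase, in electronic energy, above the reactant at its lowest located minimum. For the two sides of the step, this single point yields a 12.7 kcal/mol reaction energy at B3LYP-D3(BJ)/def2-TZVP//B3LYP-D3(BJ)/def2-SVP in the gas phase, in electronic energy, between the separate, relaxed molecules of the two sides. From B3LYP-D3(BJ)/def2-SVP to B3LYP-D3(BJ)/def2-TZVP//B3LYP-D3(BJ)/def2-SVP the barrier, counted from the reactant at its lowest located minimum, moves by 0.4 kcal/mol: the two values count as about the same; both barriers are in electronic energy in the gas phase.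

Now the basis set of the optimisation again, with another functional. Here the step has a barrier of 60.1 kcal/mol at PBE0-D3(BJ)/def2-SVP//B3LYP-D3(BJ)/def2-SVP in the gas phase, in electronic energy, above the reactant at its lowest located minimum. Its two sides are separated by an 18.5 kcal/mol reaction energy at PBE0-D3(BJ)/def2-SVP//B3LYP-D3(BJ)/def2-SVP in the gas phase, in electronic energy, between the separate, relaxed molecules of the two sides. From B3LYP-D3(BJ)/def2-SVP to PBE0-D3(BJ)/def2-SVP//B3LYP-D3(BJ)/def2-SVP the barrier, counted from the reactant at its lowest located minimum, moves by 0.2 kcal/mol: the two values count as about the same; both barriers are in electronic energy in the gas phase.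

The remaining two levels change functional and basis set at once, which is worth remembering when I read their shifts. With ωB97M-V/def2-TZVP, the same saddle point comes with a barrier of 63.8 kcal/mol at ωB97M-V/def2-TZVP//B3LYP-D3(BJ)/def2-SVP in the gas phase, in electronic energy, above the reactant at its lowest located minimum. The reaction side reads as a 15.5 kcal/mol reaction energy at ωB97M-V/def2-TZVP//B3LYP-D3(BJ)/def2-SVP in the gas phase, in electronic energy, between the separate, relaxed molecules of the two sides. From B3LYP-D3(BJ)/def2-SVP to ωB97M-V/def2-TZVP//B3LYP-D3(BJ)/def2-SVP the barrier, counted from the reactant at its lowest located minimum, rises by 3.5 kcal/mol; both barriers are in electronic energy in the gas phase.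

The final single point on the same structures assigns the step a barrier of 66.5 kcal/mol at ωB97X-D/6-311+G(d,p)//B3LYP-D3(BJ)/def2-SVP in the gas phase, in electronic energy, above the reactant at its lowest located minimum. Alongside that barrier stands an 18.8 kcal/mol reaction energy at ωB97X-D/6-311+G(d,p)//B3LYP-D3(BJ)/def2-SVP in the gas phase, in electronic energy, between the separate, relaxed molecules of the two sides. From B3LYP-D3(BJ)/def2-SVP to ωB97X-D/6-311+G(d,p)//B3LYP-D3(BJ)/def2-SVP the barrier, counted from the reactant at its lowest located minimum, rises by 6.2 kcal/mol; both barriers are in electronic energy in the gas phase.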